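In `[CH:9]#[N+:8][NH-:3].C[C:1]#[C:5]CO>>C[c:1]1[nH:3][n:8][cH:9][c:5]1CO`, two bonds have to be made, C9-C5 and N3-C1, and no pair of bonded atoms has to come apart. As drawn, from left to right, this step is a 1,3-dipolar cycloaddition of a nitrile imine to an alkyne. The nitrile imine `[CH:9]#[N+:8][NH-:3]` is a chain of three atoms: C9 carries one hydrogen and a triple bond to N8, N8 has the formal positive charge, and N3 carries one hydrogen and the formal negative charge. The alkyne `C[C:1]#[C:5]CO` has its triple bond between C1 and C5, with a methyl group on C1 and a hydroxymethyl group on C5. The product `C[c:1]1[nH:3][n:8][cH:9][c:5]1CO` is a pyrazole, and its five-membered ring is what is new: C1 bears the methyl group, C5 the hydroxymethyl group, N3 and C9 one hydrogen each, and the formal charges are gone. The geometries come from B3LYP-D3(BJ)/def2-SVP; the barriers, electronic energies in the gas phase, count from the separated molecules. This step's barrier reads 12.3 kcal/mol at B3LYP/def2-SVP and 7.0 kcal/mol at B3LYP-D3(BJ)/def2-SVP, a move by -5.3 kcal/mol. Its class, 112 steps computed alike, has a median of -6.0 kcal/mol for that change, with eight of ten from -7.6 kcal/mol to -4.8 kcal/mol: this step lies inside that span. For a next step computed alike expect the barrier at B3LYP-D3(BJ)/def2-SVP within 1.6 kcal/mol of its barrier at B3LYP/def2-SVP plus the class's median: eight of ten or more of the counted steps lay inside. For this step the sum of 12.3 kcal/mol and the median is 6.3 kcal/mol; the barrier at B3LYP-D3(BJ)/def2-SVP is 7.0 kcal/mol, 0.7 kcal/mol away, within the allowance; without the median the distance is 5.3 kcal/mol. This step is one of the 112 steps counted.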